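In the reactant `CCOC(=O)/[C:9]([CH3:4])=[CH:1]/[CH:2]=[N:3]/C`, C9 carries the ester group and the methyl carbon C4, and its double bond runs to C1. C1 is joined by a single bond to the imine carbon C2. The nitrogen N3, double-bonded to C2, bears a methyl group of its own. One hydrogen of C4, named H4, is the atom that changes partners. The whole step as drawn is `CCOC(=O)/[C:9]([CH3:4])=[CH:1]/[CH:2]=[N:3]/C>>CCOC(=O)[C:9](=[CH2:4])/[CH:1]=[CH:2]\[NH:3]C`. As drawn, from left to right, this step is a [1,5] sigmatropic shift of hydrogen from a methyl group, cis to the imine carbon and facing the lone pair of nitrogen, to the nitrogen of a 1-azadiene, giving a dienamine.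

From the drawing, H4-C4 breaks and H4-N3 forms. Along the chain between these two atoms, C4-C9 rises to a double bond, C9-C1 drops to a single bond, C1-C2 rises to a double bond and C2-N3 drops to a single bond. The product `[CH2:4]=[C:9](/[CH:1]=[CH:2]\[NH:3]C)C(=O)OCC` has a methylene end on C9, and N3 holds the former H4 and its methyl group.

The saddle point of this step and the minima on both sides were optimised at B3LYP-D3(BJ)/def2-SVP in the gas phase. Every other level here is a single point on those structures. How high is the barrier at the level of the geometry? What do the other levels give for this saddle point, and how far does each value lie from the first?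

Unless the sentence names something else, read every energy as electronic energy at B3LYP-D3(BJ)/def2-SVP in the gas phase and every barrier as measured from the reactant at its lowest located minimum. The calculation gives a 26.5 kcal/mol barrier at B3LYP-D3(BJ)/def2-SVP in the gas phase, in electronic energy, above the reactant at its lowest located minimum. Three of the other levels share one functional and differ in basis set. The first of them yields a 28.1 kcal/mol barrier at ωB97X-D/def2-SVP//B3LYP-D3(BJ)/def2-SVP in the gas phase, in electronic energy, above the reactant at its lowest located minimum. The second comes to a 29.2 kcal/mol barrier at ωB97X-D/6-311+G(d,p)//B3LYP-D3(BJ)/def2-SVP in the gas phase, in electronic energy, above the reactant at its lowest located minimum. The third arrives at a 29.4 kcal/mol barrier at ωB97X-D/def2-TZVP//B3LYP-D3(BJ)/def2-SVP in the gas phase, in electronic energy, above the reactant at its lowest located minimum. Another functional, with its own basis set, yields a 31.5 kcal/mol barrier at M06-2X/6-31G(d)//B3LYP-D3(BJ)/def2-SVP in the gas phase, in electronic energy, above the reactant at its lowest located minimum. The last level, again with a functional of its own, comes to a 25.5 kcal/mol barrier at PBE0-D3(BJ)/def2-TZVP//B3LYP-D3(BJ)/def2-SVP in the gas phase, in electronic energy, above the reactant at its lowest located minimum.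

Now the reaction energies, in the same order of levels. The level of the geometry yields a 0.7 kcal/mol reaction energy at B3LYP-D3(BJ)/def2-SVP in the gas phase, in electronic energy, between the reactant and the product, each at its lowest located minimum. The three levels that share a functional give a 1.6 kcal/mol reaction energy at ωB97X-D/def2-SVP//B3LYP-D3(BJ)/def2-SVP in the gas phase, in electronic energy, between the reactant and the product, each at its lowest located minimum, a 2.8 kcal/mol reaction energy at ωB97X-D/6-311+G(d,p)//B3LYP-D3(BJ)/def2-SVP in the gas phase, in electronic energy, between the reactant and the product, each at its lowest located minimum and a 2.9 kcal/mol reaction energy at ωB97X-D/def2-TZVP//B3LYP-D3(BJ)/def2-SVP in the gas phase, in electronic energy, between the reactant and the product, each at its lowest located minimum. The remaining two levels come to a 6.0 kcal/mol reaction energy at M06-2X/6-31G(d)//B3LYP-D3(BJ)/def2-SVP in the gas phase, in electronic energy, between the reactant and the product, each at its lowest located minimum and a 1.4 kcal/mol reaction energy at PBE0-D3(BJ)/def2-TZVP//B3LYP-D3(BJ)/def2-SVP in the gas phase, in electronic energy, between the reactant and the product, each at its lowest located minimum.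

Each barrier can now be set against the level of the geometry, in that order again. For the first of the three levels that share a functional, going from B3LYP-D3(BJ)/def2-SVP to ωB97X-D/def2-SVP//B3LYP-D3(BJ)/def2-SVP, in electronic energy in the gas phase, raises the barrier, counted from the reactant at its lowest located minimum, by 1.6 kcal/mol. For the second, going from B3LYP-D3(BJ)/def2-SVP to ωB97X-D/6-311+G(d,p)//B3LYP-D3(BJ)/def2-SVP, in electronic energy in the gas phase, raises the barrier, counted from the reactant at its lowest located minimum, by 2.7 kcal/mol. For the third, going from B3LYP-D3(BJ)/def2-SVP to ωB97X-D/def2-TZVP//B3LYP-D3(BJ)/def2-SVP, in electronic energy in the gas phase, raises the barrier, counted from the reactant at its lowest located minimum, by 2.9 kcal/mol. With the next functional, going from B3LYP-D3(BJ)/def2-SVP to M06-2X/6-31G(d)//B3LYP-D3(BJ)/def2-SVP, in electronic energy in the gas phase, raises the barrier, counted from the reactant at its lowest located minimum, by 5.0 kcal/mol. For the last level, going from B3LYP-D3(BJ)/def2-SVP to PBE0-D3(BJ)/def2-TZVP//B3LYP-D3(BJ)/def2-SVP, in electronic energy in the gas phase, moves the barrier, counted from the reactant at its lowest located minimum, by 1.0 kcal/mol: the two values count as about the same.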